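Notes to self on the step `[CH2:3]([OH:7])[OH:6].C[CH:9]=O>>[H]/[O+:7]=[C-:3]\[H].[H][H].C[C:9](=O)[OH:6]`. Start with what the drawing shows. In `[CH2:3]([OH:7])[OH:6]` the carbon C3 carries two hydroxyl groups, O6 and O7, and two hydrogens, one of them H3. In `C[CH:9]=O` the carbon C9 carries a methyl group, a doubly bonded oxygen and the hydrogen H9. On the product side there are three species: `[H]/[C-]=[O+]\[H]`, `[H][H]` and `CC(=O)O`.

Bookkeeping of the bonds. H9-H3 forms. O6-C9 forms. C3-H3 breaks, H9-C9 breaks and C3-O6 breaks. The hydroxyl group O6 therefore moves from C3 to C9, and the two hydrogens leave as a molecule of their own. The reacting atoms C9, O6, C3, H3 and H9 make a ring of five atoms at the transition state.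

What would one expect from the structures alone? The forecaster reasoned that the carbon fragment left over at C3 is a costly product. The forecaster concluded that the products should lie above the reactants, so the transition state should come late. It reasoned that O6 would bond to C9 at the outset and would loosen the bond from C9 to H9. Only then would C3-H3 stretch, the two hydrogens would couple, and C3 would let go of O6. The forecaster pictured an addition stage and then a hydrogen-coupling stage through one transition state. The forecaster expected a very high barrier, given the product and the awkward cyclic arrangement.

Conventions, said once: energies are given in electronic energy at B3LYP-D3(BJ)/def2-SVP in the gas phase, unless something else is named, and a barrier is counted from the complex of the two partners. Also, the bond orders are of Wiberg's kind, in the IAO basis.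

Now along the path. The thing to look at near the reactant end is where O6 stands between its two carbons and where the two hydrogens stand: at 24% of the stretch of the path in which the bonds change the electronic energy at B3LYP-D3(BJ)/def2-SVP in the gas phase is 42.1 kcal/mol above the complex of the two partners, with H9-H3 at 1.78 Å (bond order 0.01), O6-C9 at 1.74 Å (0.38), C3-H3 at 1.09 Å (0.92), H9-C9 at 1.14 Å (0.87), C3-O6 at 1.61 Å (0.80).

Where does the top lie? According to the calculation, the transition state lies at 61% of the stretch of the path in which the bonds change. On its position, the blind forecast that the transition state would be late holds: judged by how far the bond changes have come, the transition state is late.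

How high is it? The calculation gives a barrier of 98.1 kcal/mol in electronic energy above the complex of the two partners at B3LYP-D3(BJ)/def2-SVP in the gas phase. Energies recomputed on the same geometry give a barrier of 103.5 kcal/mol in electronic energy above the complex of the two partners at ωB97M-V/def2-TZVP//B3LYP-D3(BJ)/def2-SVP in the gas phase. On the height, the blind forecast of 68.0 kcal/mol for the barrier in electronic energy above the complex of the two partners at B3LYP-D3(BJ)/def2-SVP in the gas phase came out 30.1 kcal/mol too low.

Next, the product end. Look at the same five bonds again, in particular at what remains between C3 and O6 and at the length of the bond between the two hydrogens: at 99% of the stretch of the path in which the bonds change the electronic energy at B3LYP-D3(BJ)/def2-SVP in the gas phase is 78.2 kcal/mol above the complex of the two partners, with H9-H3 at 0.77 Å (bond order 0.94), O6-C9 at 1.37 Å (1.02), C3-H3 at 2.23 Å (0.05), H9-C9 at 2.63 Å (0.01), C3-O6 at 2.15 Å (0.18).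

Do the bonds change one by one? For the new carbon-oxygen bond, O6-C9 reaches half of its change at 37% of the stretch of the path in which the bonds change. For the hydrogen leaving C3, C3-H3 reaches half of its change at 58% of that stretch. On the sequence, the blind forecast that O6-C9 would change before C3-H3 along the path has the numbers leaning for it: they put O6-C9 ahead, though not by enough on every measure for a firm call. On the shape of the path, the forecast that the path would run in two stages does not hold: the path has a single stage.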